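Across the reaction `Clc1cc(Cl)c[n:3]c1.Clc1ccc([C:6](=[O:4])[O:2][OH:9])cc1>>Clc1cc(Cl)c[n+:3]([O-:9])c1.Clc1ccc([C:6]([OH:4])=[O:2])cc1`, N3-O9 and H9-O4 have to be made, and O9-H9 and O9-O2 have to be broken. As drawn, from left to right, this step is an oxidation of a pyridine at nitrogen to its N-oxide by a peracid. The pyridine is a six-membered ring of five carbons and one nitrogen. N3 is bonded to two ring carbons, each bearing a hydrogen, and carries neither a substituent nor a formal charge. Chlorine stands on each of the two ring carbons meta to N3. The peracid is built on a benzene ring with chlorine para to the carbon that bears C6. C6 holds a double bond to O4 and a single bond to O2, and O2 is joined to O9, which bears H9. O9 passes from O2 to N3, and N3-O9 is the new bond at the ring nitrogen. In the oxidised ring N3 carries a formal positive charge and O9 a formal negative charge, with no hydrogen on O9. H9 passes from O9 to O4 in the same step. C6-O4 drops to a single bond and O2-C6 rises to a double bond. The second product is a carboxylic acid on the same chlorinated benzene ring, with the former H9 on O4 and O2 as its carbonyl oxygen. Every barrier here is an electronic energy at B3LYP-D3(BJ)/def2-SVP; the structures are the gas-phase ones throughout, and a solvent model is laid on them in single-point calculations; a barrier is counted from the separated molecules. This step has a barrier of 9.0 kcal/mol in a conductor-like polarizable continuum model of acetonitrile and one of 9.9 kcal/mol in the SMD (solvation model based on density) continuum model of acetonitrile: a change of +0.9 kcal/mol. With 56 steps of this class counted, a median shift of +1.4 kcal/mol is found, and a span of +0.9 kcal/mol to +1.7 kcal/mol for eight of ten; this step, itself not counted, lies at the lower edge of that span. Turning to a further step of this class, add 1.4 kcal/mol to its barrier in the conductor-like model of acetonitrile to estimate the one in the SMD model of acetonitrile, in most cases within 0.5 kcal/mol, the span's greatest distance from the median; the margin is as wide as the shift scatters in the class and says nothing of a model's accuracy. Worked through for this step, 9.0 kcal/mol plus 1.4 kcal/mol equals 10.4 kcal/mol, beside 9.9 kcal/mol computed in the SMD model of acetonitrile, so that 0.5 kcal/mol lies between the two, inside the margin; with nothing added the gap would be 0.9 kcal/mol.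

How often such an estimate holds was counted on some computed cases of the class; for further cases it may hold less often.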